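`[BH3-:6][NH3+:3].N#Cc1cccc(C[CH:9]=[O:4])c1`

Which of the bonds H3-O4, H6-C9, H3-N3 and B6-H6 have to be made, and which broken, in `[BH3-:6][NH3+:3].N#Cc1cccc(C[CH:9]=[O:4])c1>>[BH2:6][NH2:3].N#Cc1cccc(C[CH2:9][OH:4])c1`?

As drawn, from left to right, this step is a transfer of two hydrogens from an amine borane to a carbonyl group. Take the left side one molecule at a time. The amine borane is `[BH3-:6][NH3+:3]`, with B6 joined to N3. B6 carries three hydrogens, H6 among them, and a formal negative charge; N3 carries three hydrogens, H3 among them, and a formal positive charge. The carbonyl partner is `N#Cc1cccc(C[CH:9]=[O:4])c1`, a benzene ring of six carbons with a cyano group on one ring carbon. At the meta position to that group stands a methylene group, which links the ring to the aldehyde carbon C9. C9 carries one hydrogen and is double-bonded to O4.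

Now the right side. H6-C9 and H3-O4 are new, and B6-H6 and H3-N3 are gone. C9-O4 drops to a single bond. One product is `[BH2:6][NH2:3]`, the aminoborane, in which B6 and N3 each carry two hydrogens and neither atom bears a formal charge. The other product is the alcohol `N#Cc1cccc(C[CH2:9][OH:4])c1`, where C9 carries two hydrogens beside the methylene group and O4 carries the former H3 as a hydroxyl group.

Each reaction energy is taken between the separate, relaxed molecules of the two sides; one set of geometries, optimised at B3LYP-D3(BJ)/def2-SVP, serves both levels; the comparison is of electronic energies in the gas phase. This step's reaction energy is -28.3 kcal/mol at M06-2X/def2-TZVP and -25.7 kcal/mol at ωB97M-V/def2-TZVP, a shift of +2.6 kcal/mol. In this class, with 296 steps counted, the shift has its median at +2.3 kcal/mol; +2.0 kcal/mol to +2.7 kcal/mol holds eight of ten; this step, one of those counted, lies inside that span. For a further step in this class, the reaction energy at ωB97M-V/def2-TZVP is estimated as the one at M06-2X/def2-TZVP plus 2.3 kcal/mol, with a margin of 0.4 kcal/mol (how far that span reaches from its median); it is the shift's spread that the margin measures: how near either level comes to the true value is another matter. This step by the rule: -28.3 kcal/mol plus 2.3 kcal/mol comes to -26.0 kcal/mol, where ωB97M-V/def2-TZVP gives -25.7 kcal/mol, 0.3 kcal/mol away, inside the margin.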